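`O=[CH:1]/[C:4](O)=[CH:7]/O`

Take the ring of four atoms at the saddle point of this step, C1, C4, C7 and H1, and hold it against the reaction as drawn: `O=[CH:1]/[C:4](O)=[CH:7]/O>>O=[C:1]=[C:4](O)[CH2:7]O`. What can you read off the two sides before any calculation? On the left, C1 carries a doubly bonded oxygen and the hydrogen H1, and a single bond joins it to C4. C4 carries a hydroxyl group and a double bond to C7, and C7 carries a hydroxyl group and one hydrogen of its own. On the right, C1 has two double bonds, one to its oxygen and one to C4, and C7 carries two hydrogens. Which bonds change, then? C7-H1 forms and C1-H1 breaks. C4-C1 rises to a double bond, and C4-C7 drops to a single bond. C1 and C7 are both joined to C4, so H1 passes between two atoms that share a neighbour.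

The saddle point and the minima on both sides were optimised at B3LYP-D3(BJ)/def2-SVP, and each other level you meet today is a single point on those geometries. Two questions stand open. How high is the barrier? And how far does the number differ from level to level?

The level is B3LYP-D3(BJ)/def2-SVP in the gas phase and the energies are given in electronic energy, unless something else is named; a barrier is counted from the minimum at the reactant end of the path. The step has a barrier in electronic energy above the minimum at the reactant end of the path at B3LYP-D3(BJ)/def2-SVP in the gas phase that comes to 67.7 kcal/mol. Its two ends are separated by a reaction energy in electronic energy between the minima at the two ends of the path at B3LYP-D3(BJ)/def2-SVP in the gas phase that comes to 25.9 kcal/mol.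

What comes out at B3LYP/def2-SVP? This single point gives a barrier in electronic energy above the minimum at the reactant end of the path at B3LYP/def2-SVP//B3LYP-D3(BJ)/def2-SVP in the gas phase that comes to 67.6 kcal/mol. For the two ends you get a reaction energy in electronic energy between the minima at the two ends of the path at B3LYP/def2-SVP//B3LYP-D3(BJ)/def2-SVP in the gas phase that comes to 25.7 kcal/mol. In electronic energy in the gas phase, the change from B3LYP-D3(BJ)/def2-SVP to B3LYP/def2-SVP//B3LYP-D3(BJ)/def2-SVP moves the barrier, counted from the minimum at the reactant end of the path, by 0.1 kcal/mol, which counts as about the same.

And at M06-2X/def2-TZVP? Here the step has a barrier in electronic energy above the minimum at the reactant end of the path at M06-2X/def2-TZVP//B3LYP-D3(BJ)/def2-SVP in the gas phase that comes to 71.9 kcal/mol. Its two ends are separated by a reaction energy in electronic energy between the minima at the two ends of the path at M06-2X/def2-TZVP//B3LYP-D3(BJ)/def2-SVP in the gas phase that comes to 23.1 kcal/mol. In electronic energy in the gas phase, the change from B3LYP-D3(BJ)/def2-SVP to M06-2X/def2-TZVP//B3LYP-D3(BJ)/def2-SVP raises the barrier, counted from the minimum at the reactant end of the path, by 4.2 kcal/mol.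

That leaves ωB97M-V/def2-TZVP, so what does it give you? The step now has a barrier in electronic energy above the minimum at the reactant end of the path at ωB97M-V/def2-TZVP//B3LYP-D3(BJ)/def2-SVP in the gas phase that comes to 70.2 kcal/mol. For the two ends you read a reaction energy in electronic energy between the minima at the two ends of the path at ωB97M-V/def2-TZVP//B3LYP-D3(BJ)/def2-SVP in the gas phase that comes to 22.9 kcal/mol. In electronic energy in the gas phase, the change from B3LYP-D3(BJ)/def2-SVP to ωB97M-V/def2-TZVP//B3LYP-D3(BJ)/def2-SVP raises the barrier, counted from the minimum at the reactant end of the path, by 2.5 kcal/mol.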